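`C[C:4](C)=[O+:5][O-:9].[OH2:7]>>C[C:4](C)([O:5][OH:9])[OH:7]`

`N#CCC[C:4](CCC#N)=[O+:5][O-:9].[OH2:7]>>N#CCC[C:4](CCC#N)([O:5][OH:9])[OH:7]`

One class holds both reactions shown: taken from left to right as drawn, either one is an addition of the O-H bond of a single water or alcohol molecule across a carbonyl oxide, computed in the gas phase.

One change separates the two structures: on each of the two carbons attached to C4, the hydrogen member has a hydrogen atom where the cyanomethyl member has a cyanomethyl group. The two methyl groups of the hydrogen member thus become two identical cyanoethyl arms in the cyanomethyl member. In both members the left-hand side holds two molecules, the carbonyl oxide and one water, and the right-hand side holds a single molecule. On the left, C4 is double-bonded to O5, O5 carries a positive formal charge and O9 a negative one. On the right, both charges are gone, and C4 bears the hydroxyl oxygen O7 and the chain of O5, O9 and H7. Two new bonds appear across the arrow: C4-O7 forms and O9-H7 forms. O7-H7 breaks, and C4-O5 drops to a single bond. The changed group has the same place on both sides of the reaction: it sits on a carbon next to C4, once in each arm, and its cyano nitrogen stands further off.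

Lower means further towards the negative; at 1.0 kcal/mol or less apart, two reaction energies are too close to call; the reaction energies compared are electronic ones, from the single level B3LYP-D3(BJ)/def2-SVP; the same structures, those optimised in the gas phase, are used in both media; both reaction energies are defined alike: the difference between the separate, relaxed molecules of the two sides, with the left-hand side subtracted.

In the gas phase, -44.1 kcal/mol is computed as the reaction energy of the hydrogen member, -49.2 kcal/mol as that of the cyanomethyl member; the two differ by 5.1 kcal/mol, with the cyanomethyl member the lower.

The hydrogen member has a reaction energy of -36.5 kcal/mol in a conductor-like polarizable continuum model of acetonitrile, the cyanomethyl member one of -40.5 kcal/mol; the difference comes to 4.0 kcal/mol, and the lower value belongs to the cyanomethyl member.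

The difference, the cyanomethyl member's reaction energy less the hydrogen member's, is itself a reaction energy: that of a formal exchange, the cyanomethyl member's reaction run forwards and the hydrogen member's run backwards.

The step from the gas phase to the conductor-like model of acetonitrile changes the reaction energy of the hydrogen member by +7.6 kcal/mol and that of the cyanomethyl member by +8.7 kcal/mol; the difference between the two changes by 1.1 kcal/mol, from -5.1 kcal/mol to -4.0 kcal/mol.

The count for this class covers 132 pairs built from 95 reactions: a pair's difference changes by a median of 0.6 kcal/mol, against 6.8 kcal/mol for a reaction energy alone, both as sizes; in eight pairs out of ten the change is 1.6 kcal/mol or less; a lower member can be named in the gas phase in 87 pairs: in the conductor-like model of acetonitrile the same member is lower in 79, the other in none, and the call is too close in 8; this pair is part of that count.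

On a further pair from this class, the difference in the gas phase serves as the estimate in the conductor-like model of acetonitrile, to within 1.6 kcal/mol eight times out of ten; the ranking is kept in 79 of 87 ranked pairs; the 0.6 kcal/mol of a difference compares with 6.8 kcal/mol for a reaction energy on its own: at least double; agreement between the two settings is counted; the accuracy of the continuum model is a separate matter.

For this pair the rule is off by 1.1 kcal/mol, a miss within the 1.6 kcal/mol that covers eight pairs in ten; the ranking is the same both times: the cyanomethyl member lies lower in the gas phase and in the conductor-like model of acetonitrile.

How often such an estimate holds was counted on some computed cases of the class; for further cases it may hold less often.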